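`C/[N:9]=[N+:7](\C)[N-:1]C(=O)C(F)(F)F.Cl[C:5]#[CH:6]>>C[N:9]1[N:7](C)[N:1](C(=O)C(F)(F)F)[C:5](Cl)=[CH:6]1`

`CCC[N-:1]/[N+:7](C)=[N:9]/C.Cl[C:5]#[CH:6]>>CCC[N:1]1[N:7](C)[N:9](C)[CH:6]=[C:5]1Cl`

The pair shown is made of two reactions of a single class: from left to right as drawn, a 1,3-dipolar cycloaddition of an azimine to an alkyne each time.

Both reactions take the same alkyne, with chlorine on C5 and hydrogen on C6, and both take a chain of three nitrogens, N9, N7 and N1, with a methyl group on N9 and another on N7. On the left-hand side of the trifluoroacetyl member and of the propyl member stand two separate molecules: this alkyne and the azimine, which has a formal plus charge on N7 and a formal minus charge on N1. On the right-hand side of each stands one molecule, a ring of five atoms with no formal charges. Two bonds form, N9-C6 and N1-C5, and they close the ring. N9-N7 drops to a single bond. The triple bond C6-C5 is gone, and a double bond stands in its place. The one change between the members is the group on N1. In the trifluoroacetyl member it is joined through its carbonyl carbon, and in the propyl member through a methylene end. On both sides of each reaction, this group sits directly on N1, one of the atoms whose bonds change.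

The structures of reactants and products were optimised once, at B3LYP-D3(BJ)/def2-SVP, and both levels use them; either member's reaction energy is a difference between the separate, relaxed molecules of the two sides: right-hand side less left-hand side; two reaction energies within 1.0 kcal/mol of each other are too close to call; otherwise the more negative one is named as the lower; only the level changes; the reaction energies stay electronic and in the gas phase.

For the reaction energy at B3LYP-D3(BJ)/def2-SVP the calculation returns -65.7 kcal/mol for the trifluoroacetyl member and -60.6 kcal/mol for the propyl member, so that the trifluoroacetyl member lies 5.1 kcal/mol lower.

At ωB97M-V/def2-TZVP the reaction energy of the trifluoroacetyl member is -63.2 kcal/mol and that of the propyl member -60.4 kcal/mol; the difference comes to 2.8 kcal/mol, and the lower value belongs to the trifluoroacetyl member.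

On paper, the propyl member's reaction forwards and the trifluoroacetyl member's backwards add up to an exchange, whose energy is the propyl member's reaction energy less the trifluoroacetyl member's.

From B3LYP-D3(BJ)/def2-SVP to ωB97M-V/def2-TZVP, +2.5 kcal/mol is the shift of the trifluoroacetyl member's reaction energy and +0.2 kcal/mol that of the propyl member's; with its sign, the difference is +5.1 kcal/mol before and +2.8 kcal/mol after the change, 2.3 kcal/mol apart.

The count for this class covers 570 pairs built from 377 reactions: this change of level shifts a reaction energy by 1.6 kcal/mol and the difference within a pair by 1.1 kcal/mol, median sizes; in eight pairs out of ten the difference changes by at most 2.0 kcal/mol; 447 pairs can be ranked at B3LYP-D3(BJ)/def2-SVP, and at ωB97M-V/def2-TZVP the ranking is unchanged in 417, reversed in 1 and lost, as too close, in 29; that count includes this pair.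

For a pair of the class that was not counted, carry the difference at B3LYP-D3(BJ)/def2-SVP over unchanged; eight times out of ten the difference at ωB97M-V/def2-TZVP lies within 2.0 kcal/mol of that; in 417 of the 447 ranked pairs the lower member stays the same; single reaction energies are shifted more, but less than twice as much: 1.6 kcal/mol against 1.1 kcal/mol in the median; agreement between the two settings is counted; the accuracy of either level is a separate matter.

This pair: a change of 2.3 kcal/mol in the difference, outside the 2.0 kcal/mol that covers eight pairs in ten; the trifluoroacetyl member stays the lower member, at B3LYP-D3(BJ)/def2-SVP and at ωB97M-V/def2-TZVP.

How often such an estimate holds was counted on some computed cases of the class; for further cases it may hold less often.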